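`C[C@@H:5]1[CH:4]=[C:6](Oc2ccccc2)[CH2:8][N:3]=[N:7]1`

C5-N7 and C8-N3 are the two bonds that have to break in `C[C@@H:5]1[CH:4]=[C:6](Oc2ccccc2)[CH2:8][N:3]=[N:7]1>>C/[CH:5]=[CH:4]/[C:6](Oc1ccccc1)=[CH2:8].[N:3]#[N:7]`. C5, C4, C6, C8, N3 and N7 make up the six-membered ring of `C[C@@H:5]1[CH:4]=[C:6](Oc2ccccc2)[CH2:8][N:3]=[N:7]1`; C5 carries the methyl group and C6 the phenoxy group. In the same step, C5-C4 and C6-C8 each rise to a double bond, C4-C6 drops to a single bond, and N3-N7 rises from a double to a triple bond. The four ring carbons remain joined in `C=C(/C=C/C)Oc1ccccc1`, and the two nitrogens leave as `N#N`. As drawn, from left to right, this step is a retro-Diels-Alder loss of dinitrogen from a 3,6-dihydropyridazine to a diene.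

The saddle point of this step and the minima on both sides were optimised at B3LYP-D3(BJ)/def2-SVP in the gas phase; each other level below is a single point on those geometries. How high is the barrier at the geometry's own level? What does each other level give for it, and what for the reaction energy? By how much does each barrier differ from the one at the geometry's own level?

Throughout, energies are given in electronic energy at B3LYP-D3(BJ)/def2-SVP in the gas phase, unless something else is named, and a barrier is counted from the reactant at its lowest located minimum. The calculation arrives at a barrier of 9.2 kcal/mol in electronic energy above the reactant at its lowest located minimum at B3LYP-D3(BJ)/def2-SVP in the gas phase. A change of basis set alone yields a barrier of 8.3 kcal/mol in electronic energy above the reactant at its lowest located minimum at B3LYP-D3(BJ)/6-31G(d)//B3LYP-D3(BJ)/def2-SVP in the gas phase. The next single point carries a barrier of 12.0 kcal/mol in electronic energy above the reactant at its lowest located minimum at M06-2X/6-31G(d)//B3LYP-D3(BJ)/def2-SVP in the gas phase. The remaining two levels use the basis set of the geometry's own level. One of them yields a barrier of 13.0 kcal/mol in electronic energy above the reactant at its lowest located minimum at PBE0-D3(BJ)/def2-SVP//B3LYP-D3(BJ)/def2-SVP in the gas phase. The other carries a barrier of 14.9 kcal/mol in electronic energy above the reactant at its lowest located minimum at ωB97X-D/def2-SVP//B3LYP-D3(BJ)/def2-SVP in the gas phase.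

Now the two products against the reactant, with the levels in the same order. The step has a reaction energy in electronic energy between the separate, relaxed molecules of the two sides at B3LYP-D3(BJ)/def2-SVP in the gas phase that comes to -33.6 kcal/mol. For the change of basis set, the calculation has a reaction energy in electronic energy between the separate, relaxed molecules of the two sides at B3LYP-D3(BJ)/6-31G(d)//B3LYP-D3(BJ)/def2-SVP in the gas phase that comes to -32.1 kcal/mol. The next single point carries a reaction energy in electronic energy between the separate, relaxed molecules of the two sides at M06-2X/6-31G(d)//B3LYP-D3(BJ)/def2-SVP in the gas phase that comes to -33.1 kcal/mol. Then comes a reaction energy in electronic energy between the separate, relaxed molecules of the two sides at PBE0-D3(BJ)/def2-SVP//B3LYP-D3(BJ)/def2-SVP in the gas phase that comes to -25.9 kcal/mol. The last level yields a reaction energy in electronic energy between the separate, relaxed molecules of the two sides at ωB97X-D/def2-SVP//B3LYP-D3(BJ)/def2-SVP in the gas phase that comes to -31.0 kcal/mol.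

The shifts of the barrier remain to be stated, each against the geometry's own level. For the change of basis set, going from B3LYP-D3(BJ)/def2-SVP to B3LYP-D3(BJ)/6-31G(d)//B3LYP-D3(BJ)/def2-SVP, in electronic energy in the gas phase, moves the barrier, counted from the reactant at its lowest located minimum, by 0.9 kcal/mol, which counts as about the same. At the next single point, going from B3LYP-D3(BJ)/def2-SVP to M06-2X/6-31G(d)//B3LYP-D3(BJ)/def2-SVP, in electronic energy in the gas phase, raises the barrier, counted from the reactant at its lowest located minimum, by 2.8 kcal/mol. Of the remaining pair, going from B3LYP-D3(BJ)/def2-SVP to PBE0-D3(BJ)/def2-SVP//B3LYP-D3(BJ)/def2-SVP, in electronic energy in the gas phase, raises the barrier, counted from the reactant at its lowest located minimum, by 3.8 kcal/mol. Finally, going from B3LYP-D3(BJ)/def2-SVP to ωB97X-D/def2-SVP//B3LYP-D3(BJ)/def2-SVP, in electronic energy in the gas phase, raises the barrier, counted from the reactant at its lowest located minimum, by 5.7 kcal/mol.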